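The groups at the reacting atoms can be read straight off the drawing of the step: `CC(C)[C:3](=[O:4])[CH:2]=[C:5]=[O:6].FC(F)(F)[CH:7]=[O:1]>>CC(C)[C:3]1=[CH:2][C:5](=[O:6])[O:1][C@H:7](C(F)(F)F)[O:4]1`. In the oxoketene `CC(C)[C:3](=[O:4])[CH:2]=[C:5]=[O:6]`, C3 is a ketone carbon that carries an isopropyl group, its oxygen O4, and C2. C2 carries one hydrogen and stands between C3 and C5. C5 is the ketene carbon: it is double-bonded to C2 and to O6, and it bears no further group. In the aldehyde `[O:1]=[CH:7]C(F)(F)F`, C7 carries one hydrogen and a trifluoromethyl group, and O1 is its carbonyl oxygen. The trifluoromethyl group thus stands directly on a reacting carbon, whereas the isopropyl group stands on C3, next to the reacting oxygen O4.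

The step drawn here, read from left to right, is a [4+2] cycloaddition of an alpha-oxoketene with a carbonyl compound to a 1,3-dioxin-4-one.

Two bonds form, O4-C7 and C5-O1. Each joins an oxygen of one molecule to a carbon of the other: the ketone oxygen O4 bonds to the aldehyde carbon C7, and the aldehyde oxygen O1 bonds to the ketene carbon C5. The atoms O4, C3, C2, C5, O1 and C7 make up the six-membered ring of the product `CC(C)[C:3]1=[CH:2][C:5](=[O:6])[O:1][C@H:7](C(F)(F)F)[O:4]1`. Four of these ring atoms come from the oxoketene and two from the aldehyde. O6, the isopropyl group and the trifluoromethyl group stay outside the ring. No atom is lost, and the product holds every atom of the two molecules.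

The drawn bonds around the ring change as well. C3-C2 rises to a double bond. O4-C3 drops to a single bond, as do C2-C5 and C7-O1. C5-O6 is drawn double on both sides of the arrow, as a carbonyl group outside the ring. In the product, C3 still bears the isopropyl group and is now bonded to the ring oxygen O4. C2 still carries its hydrogen. C5 bears O6 and the ring oxygen O1. C7 holds its hydrogen, the trifluoromethyl group and both ring oxygens, and it is drawn as a stereocentre of one configuration. The drawing fixes the connectivity at the two ends of the step and says nothing about the path between them.

How far a bond has come means the share that it has made of its change in Wiberg bond order between the path's two ends; energies are electronic, at B3LYP-D3(BJ)/def2-SVP, in the gas phase, counted from the complex of the two partners. The step has a barrier of 5.8 kcal/mol and a reaction energy of -26.0 kcal/mol. At the saddle point O4-C7 measures 2.01 Å (bond order 0.27) and C5-O1 measures 2.15 Å (bond order 0.17). On the mean the two forming bonds have come 21% of their way at the saddle point; the 179 steps of its class computed alike show a median of 23%, eight of ten between 17% and 31%: this step lies inside that span. Cut in two at their median reaction energy, -23.6 kcal/mol, these steps part so: the more downhill half has its saddle points at a median of 21%, the other half at 26%: in this class the bonds have come less far at the saddle points of the more downhill steps; this step is of the more downhill half. Three classes, computed alike and ordered by their median reaction energies, each with that median and, behind it, the median of how far the bonds have come at its saddle points: an oxidation of a sulfide or thiophene at sulfur by a peracid, 80 steps: -41.9 kcal/mol, 26%; this step's class, 179 steps: -23.6 kcal/mol, 23%; a [2+2] cycloreversion of a beta-lactam to an alkene and an isocyanate, 36 steps: +13.8 kcal/mol, 66%. Eight of ten or more of the steps of this step's class keep within 8 points of its median; allow for as much on a next step of the class; less far the more downhill that next step is. At the more reliable ωB97M-V/def2-TZVP the median reaction energy for the oxidation of a sulfide or thiophene at sulfur by a peracid would be about -52 kcal/mol in place of -41.9 kcal/mol.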